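Which bonds have to be made and broken in `O=[C:7]([CH:9]=[N+:4]=[N-:2])[CH2:6]Cc1cccc(C(F)(F)F)c1>>[N:2]#[N:4].O=[C:7]=[CH:9][CH2:6]Cc1cccc(C(F)(F)F)c1`? C6-C9 has to form, while C6-C7 and C9-N4 have to break. As drawn, from left to right, this step is a Wolff rearrangement.

The left side is a single molecule, the diazo ketone `[N-:2]=[N+:4]=[CH:9][C:7](=O)[CH2:6]Cc1cccc(C(F)(F)F)c1`. Its C7 is a carbonyl carbon, bonded to the oxygen, to C6 and to C9. C9 carries one hydrogen and the diazo group, in which N4 stands next to C9 with a formal plus charge and N2 stands at the end with a formal minus charge. C6 is a methylene carbon, and a second methylene joins it to a benzene ring; that ring bears a trifluoromethyl group meta to the chain.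

The right side has two molecules. One is dinitrogen, `[N:2]#[N:4]`, built from N2 and N4. N4-N2 is drawn as a triple bond here and as a double bond on the left, and neither nitrogen carries a formal charge. The other is the ketene `O=[C:7]=[CH:9][CH2:6]Cc1cccc(C(F)(F)F)c1`. In it, C7 has two neighbours, the oxygen and C9, and C7-C9 rises to a double bond. C6 passes from C7 to C9, bringing the second methylene and the benzene ring with it. C9 is now bonded to its hydrogen, to C6 and to C7.

Each reaction energy is taken between the separate, relaxed molecules of the two sides; the comparison is of electronic energies in the gas phase; both levels are run on one set of geometries, from B3LYP-D3(BJ)/def2-SVP. This step's reaction energy is -30.3 kcal/mol at M06-2X/def2-TZVP and -31.7 kcal/mol at ωB97M-V/def2-TZVP; the shift is -1.4 kcal/mol. For this class (110 counted steps), the shift has a median of -1.4 kcal/mol, eight of ten from -1.6 kcal/mol to -1.2 kcal/mol; this step, one of those counted, lies inside that span. On a further step of the class, its reaction energy at M06-2X/def2-TZVP less 1.4 kcal/mol stands for the one at ωB97M-V/def2-TZVP, give or take 0.2 kcal/mol, as far as that span reaches from the median; it is the shift's spread that the margin measures: how near either level comes to the true value is another matter. Worked on this step, -30.3 kcal/mol less 1.4 kcal/mol makes -31.7 kcal/mol: the value at ωB97M-V/def2-TZVP, to the tenth.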